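How high is the barrier of the step `COC(=O)[N:7]=[N+:5]=[N-:1].C/[CH:6]=[CH:4]/[N+](=O)[O-]>>COC(=O)[N:7]1[N:5]=[N:1][C@H:4]([N+](=O)[O-])[C@H:6]1C`, and how far does that number differ from one level of theory to another?

The structures come first. In the azide, N7 carries the ester group and N1 is the terminal nitrogen of the chain N7, N5, N1. In the alkene, C4 carries the nitro group and C6 carries the methyl group, and each of these two carbons also has one hydrogen. The product joins N7 to C6 and N1 to C4, so two bonds form, N7-C6 and N1-C4, and C6-C4 and N7-N5 each drop to a single bond. As drawn, the product holds a five-membered ring of N7, N5, N1, C4 and C6, with the ester group on N7, the nitro group on C4 and the methyl group on C6.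

As drawn, from left to right, this step is a 1,3-dipolar cycloaddition of an azide to an alkene.

The saddle point and the minima on both sides were optimised at B3LYP-D3(BJ)/def2-SVP, and each of the two other levels is a single point on those geometries. Two questions are open. How high does the saddle point stand above the separated molecules, and what energy lies between the two sides of the reaction?

What follows is electronic energy at B3LYP-D3(BJ)/def2-SVP in the gas phase, with each barrier counted from the separated molecules, wherever nothing else is named. For the saddle point, the calculation finds a barrier of 12.7 kcal/mol in electronic energy above the separated molecules at B3LYP-D3(BJ)/def2-SVP in the gas phase. The overall step comes with a reaction energy that comes to -25.6 kcal/mol in electronic energy between the separate, relaxed molecules of the two sides at B3LYP-D3(BJ)/def2-SVP in the gas phase.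

What do those two quantities come to at a second level? Next in line stands M06-2X/def2-TZVP. The saddle point there has a barrier of 21.5 kcal/mol in electronic energy above the separated molecules at M06-2X/def2-TZVP//B3LYP-D3(BJ)/def2-SVP in the gas phase. On those geometries, the overall step comes with a reaction energy that comes to -24.3 kcal/mol in electronic energy between the separate, relaxed molecules of the two sides at M06-2X/def2-TZVP//B3LYP-D3(BJ)/def2-SVP in the gas phase. Going from B3LYP-D3(BJ)/def2-SVP to M06-2X/def2-TZVP//B3LYP-D3(BJ)/def2-SVP, in electronic energy in the gas phase, raises the barrier, counted from the separated molecules, by 8.8 kcal/mol.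

And at the third level, ωB97X-D/def2-TZVP? Here the saddle point has a barrier of 21.4 kcal/mol in electronic energy above the separated molecules at ωB97X-D/def2-TZVP//B3LYP-D3(BJ)/def2-SVP in the gas phase. The overall step comes with a reaction energy that comes to -24.7 kcal/mol in electronic energy between the separate, relaxed molecules of the two sides at ωB97X-D/def2-TZVP//B3LYP-D3(BJ)/def2-SVP in the gas phase. Going from B3LYP-D3(BJ)/def2-SVP to ωB97X-D/def2-TZVP//B3LYP-D3(BJ)/def2-SVP, in electronic energy in the gas phase, raises the barrier, counted from the separated molecules, by 8.7 kcal/mol.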